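`N1(CCOCC1)C(=N\c1ccccc1)/N=[C:4](/[N:2]1[CH2:1][CH2:7][CH2:3][CH2:6][CH2:5]1)[CH3:8]`

Start with what sits beside the ring you asked about: N2 is bonded to C4, and C4 carries the methyl group C8 and a nitrogen that leads on to a carbon bearing a morpholine ring and a second nitrogen with a phenyl ring, as drawn here: `N1(CCOCC1)C(=N\c1ccccc1)/N=[C:4](/[N:2]1[CH2:1][CH2:7][CH2:3][CH2:6][CH2:5]1)[CH3:8]`. The methylene groups C1, C7, C3, C6 and C5 complete the moving ring with N2, and every one of them carries hydrogens alone, with no substituent on the ring carbons. What happens here is a piperidine ring leaving its chair. A chair lies at the start and a twist-boat at the end. Both geometries and energies stem from OrbMol v2, a neural network potential. Now put the drawing's open questions to the motion. Does N2 fold into a pyramid as the ring moves? Does the C4-N2 bond turn with it? How deep does the ring pucker along the way? Take them in order. The angle sum at N2 is about 360° in the chair, 359° at the saddle point and about 360° in the twist-boat. The twist about C4-N2 (zero when flat) is about 10° at the saddle. The potential was trained to match ωB97M-V in def2-TZVPD. The ring's puckering amplitude reads 0.61 Å at the saddle, against 0.56 Å in the chair and 0.77 Å in the twist-boat. Then comes the cost, which is the last thing to read. Energies are gas-phase electronic energy, counted from the starting minimum. Leaving the chair takes a 6.7 kcal/mol barrier. One initial conformer stands behind the barrier. The step ends 4.1 kcal/mol above its start, and the ring pays 2.6 kcal/mol for the reverse step. Other ways out of this chair, and the other chair, were not computed.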